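What I look at first is the drawing: `c1c[n:8][c:3]([N:6]=[N+:4]=[N-:9])o1>>c1c[n:8]2[n:9][n:4][n:6][c:3]2o1`. The azide hangs from C3 through N6, and the ring nitrogen N8 sits right beside C3. The one new bond joins N9, the end nitrogen of the azide, to N8. In the drawn product, C3-N6 rises to a double bond, and C3-N8 and N4-N6 drop to single bonds. That product, `c1cn2nnnc2o1`, has a second five-membered ring fused to the first.

The fluoro member, `[N-:9]=[N+:4]=[N:6][c:3]1[n:8]c(F)co1`, changes one thing. A fluorine replaces the hydrogen on the ring carbon bonded to N8. That carbon makes and breaks no bond of its own, but it stands next to an atom that gains one. The ring closes in the same way to `Fc1coc2nnnn12`.

The forecaster pictured the step as N8 handing its lone pair to N9. The barrier should then depend on how available that lone pair would be. The forecaster reasoned that fluorine would pull density away from N8 through the ring bonds and leave a poorer donor. It argued that fluorine should also penalise the positive character developing on N8. The hydrogen member would carry neither penalty, and it should have the lower barrier. The forecaster also guessed a figure for the gap between the two barriers.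

What follows is electronic energy at ωB97M-V/def2-TZVP on geometries from B3LYP-D3(BJ)/def2-SVP in the gas phase wherever nothing else is named, with each barrier counted from the reactant at its lowest located minimum. The blind forecast that the hydrogen member would have the lower barrier holds: the barrier in electronic energy above the reactant at its lowest located minimum at ωB97M-V/def2-TZVP//B3LYP-D3(BJ)/def2-SVP in the gas phase for the hydrogen member, 27.3 kcal/mol, is lower than that for the fluoro member, 30.3 kcal/mol. On the size of the gap, the blind forecast of 1.5 kcal/mol for the gap by which the hydrogen member would lie below the other, both barriers taken in electronic energy above the reactant at its lowest located minimum at ωB97M-V/def2-TZVP//B3LYP-D3(BJ)/def2-SVP in the gas phase, came out 1.5 kcal/mol too small, which counts as a hit. Going from one member to the other, the barrier in electronic energy above the reactant at its lowest located minimum at ωB97M-V/def2-TZVP//B3LYP-D3(BJ)/def2-SVP in the gas phase of the fluoro member lies 3.0 kcal/mol above that of the hydrogen member.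

Now the transition states of the two members. By bond order is meant the Wiberg bond order in the IAO basis, by charge the IAO charge, at B3LYP-D3(BJ)/def2-SVP. The fluorine stands next to N8, the place to start. For the two atoms of the new bond, N8-N9, the two members are about the same in the charge on N8 and the charge on N9, all at the transition state. Along the path, the transition state is central in both members.

The step ends at the fused products, and there the reaction energy in electronic energy between the separate, relaxed molecules of the two sides at ωB97M-V/def2-TZVP//B3LYP-D3(BJ)/def2-SVP in the gas phase for the fluoro member, 16.8 kcal/mol, is higher than that for the hydrogen member, 9.0 kcal/mol. Last comes the pair of barriers from the method that supplied the geometries: the barrier in electronic energy above the reactant at its lowest located minimum at B3LYP-D3(BJ)/def2-SVP in the gas phase for the hydrogen member, 29.5 kcal/mol, is lower than that for the fluoro member, 33.1 kcal/mol.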